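I start from the drawing: `C[C:6](C)=[C:7]=O.C[C:1]#[CH:4]>>C[C:6]1(C)[C:7](=O)[CH:4]=[C:1]1C`. The forecaster's first thought was that the two new bonds would close in a single step but very unevenly. As drawn, from left to right, this step is a [2+2] cycloaddition of a ketene with an alkyne to a cyclobutenone. Partner A is `C[C:6](C)=[C:7]=O`, which bears C6 and C7, and partner B is `[CH:4]#[C:1]C`, which bears C1 and C4.

I read the atoms before going on. C6 bears two methyl groups. C7 bears the oxygen. C1 bears one methyl group, and C4 bears a hydrogen. Two bonds form, C6-C1 and C7-C4. The product ring holds C6, C7, C4 and C1. C6-C7 drops to a single bond, and C4-C1 drops from a triple to a double bond.

Now the forecaster's route. The forecaster reasoned that the ketene would react through C7, its electrophilic carbonyl carbon. It reasoned that the alkyne would attack through C4 because the methyl group on C1 would stabilise positive character there. C7-C4 should therefore be the advanced bond at the saddle point. The forecaster expected C6-C1 to stay long and to close only past the saddle point. It thought the two methyl groups on C6 would delay that bond further. The forecaster judged that the transition state would be central overall. It pictured the bonding change as concentrated in one bond.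

The barrier came from a separate line of thought. The forecaster thought alkynes would be poorer partners for ketenes than alkenes because the product keeps a double bond inside a four-membered ring. It argued that the two methyl groups on C6 would activate the ketene. It expected the single methyl group to activate the alkyne only modestly. The forecaster inferred its barrier from these points.

Now I turn to the calculation, and I take the geometry of the saddle point. The bond to measure now is C7-C4. The optimised structure has a C7-C4 distance of 1.71 Å at the transition state. The forecast of 1.85 Å for C7-C4 is 0.14 Å longer than the calculated value and counts as a hit. The other new bond is C6-C1. Here I read a C6-C1 distance of 2.85 Å. The forecast of 2.55 Å for C6-C1 is 0.30 Å shorter than the calculated value. The ring at the product end of the path has a C6-C1 distance of 1.54 Å at the product end of the path and a C7-C4 distance of 1.49 Å.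

How far has each bond come? By bond order is meant the Wiberg bond order in the IAO basis, by charge the IAO charge, at B3LYP-D3(BJ)/def2-SVP. The saddle point carries C7-C4 with a bond order of 0.59 at the transition state and C6-C1 with a bond order of 0.16. The multiple bonds of the partners stand there as C6-C7 with a bond order of 1.45 and C4-C1 with a bond order of 2.27. C7-C4 has covered 57% of the way to its product bond order, and C6-C1 has covered 17% of the way to its product bond order. On average the two forming bonds stand at 37% of their change in bond order. The blind forecast that the transition state would be central does not hold: this is an early transition state.

Which way does charge move? Partner B has given up 0.23 e of charge at the transition state, and partner A has taken up 0.23 e of charge at the transition state. On the orbitals, the gap from the HOMO of partner B to the LUMO of partner A at B3LYP-D3(BJ)/def2-SVP, 6.5 eV, is smaller than the gap from the HOMO of partner A to the LUMO of partner B at B3LYP-D3(BJ)/def2-SVP, 7.2 eV.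

Now the energies. Unless something else is named, an energy here is an electronic energy at ωB97M-V/def2-TZVP on geometries from B3LYP-D3(BJ)/def2-SVP in the gas phase, and a barrier is counted from the complex of the two partners. Reaching the saddle point takes 29.1 kcal/mol of electronic energy to distort partner A into its transition-state shape at B3LYP-D3(BJ)/def2-SVP in the gas phase. Partner B needs 7.4 kcal/mol of electronic energy to distort partner B into its transition-state shape at B3LYP-D3(BJ)/def2-SVP in the gas phase. Against these I set an electronic interaction energy of -16.6 kcal/mol between the two distorted partners at the transition state at B3LYP-D3(BJ)/def2-SVP in the gas phase. For the whole step I write down a reaction energy in electronic energy between the minima at the two ends of the path at ωB97M-V/def2-TZVP//B3LYP-D3(BJ)/def2-SVP in the gas phase that comes to -41.7 kcal/mol. From the separated molecules I get a barrier in electronic energy above the separated molecules at B3LYP-D3(BJ)/def2-SVP in the gas phase that comes to 19.8 kcal/mol. The height I came for is a barrier in electronic energy above the complex of the two partners at ωB97M-V/def2-TZVP//B3LYP-D3(BJ)/def2-SVP in the gas phase that comes to 29.9 kcal/mol. The blind forecast of 26.0 kcal/mol for the barrier in electronic energy above the complex of the two partners at ωB97M-V/def2-TZVP//B3LYP-D3(BJ)/def2-SVP in the gas phase lies 3.9 kcal/mol under the calculated value.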